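Notes on this step, for later. Start with the groups. In `C[C:5]#[N+:4][S-:2]` a methyl group sits on C5, and the chain runs from C5 through N4 to S2, with the positive formal charge on N4 and the negative one on S2. In `COC(=O)[C:3](=[O:7])C1CC1` C3 carries a cyclopropyl ring and the methyl ester group, and its double bond goes to O7. The whole step as drawn:

`C[C:5]#[N+:4][S-:2].COC(=O)[C:3](C1CC1)=[O:7]>>COC(=O)[C@:3]1(C2CC2)[C:5](C)=[N:4][S:2][O:7]1`

C5-C3 forms and S2-O7 forms, and the product has a five-membered ring of C3, C5, N4, S2 and O7. C3-O7 drops to a single bond. C5-N4 is drawn triple on the left and double on the right.

The step drawn here, read from left to right, is a 1,3-dipolar cycloaddition of a nitrile sulfide to a carbonyl group. This way round is one of two ways in which these two partners could add; calculation alone does not settle which way such partners take in an experiment.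

The saddle point and the minima on both sides were optimised at B3LYP-D3(BJ)/def2-SVP, and every other level here is a single point on those geometries. How high is the barrier at the geometry's own level? What do the other levels give for this same saddle point? And how far does each stand from the geometry's own number?

Unless the sentence names something else, read every energy as electronic energy at B3LYP-D3(BJ)/def2-SVP in the gas phase and every barrier as measured from the separated molecules. The geometry's own level gives a 10.5 kcal/mol barrier at B3LYP-D3(BJ)/def2-SVP in the gas phase, in electronic energy, above the separated molecules. The first single point yields a 21.4 kcal/mol barrier at B3LYP/6-31G(d)//B3LYP-D3(BJ)/def2-SVP in the gas phase, in electronic energy, above the separated molecules. The next one brings a 13.8 kcal/mol barrier at B3LYP-D3(BJ)/def2-TZVP//B3LYP-D3(BJ)/def2-SVP in the gas phase, in electronic energy, above the separated molecules. Another single point supplies a 16.2 kcal/mol barrier at M06-2X/6-31G(d)//B3LYP-D3(BJ)/def2-SVP in the gas phase, in electronic energy, above the separated molecules. Its partner with the other basis set carries a 16.7 kcal/mol barrier at M06-2X/6-311+G(d,p)//B3LYP-D3(BJ)/def2-SVP in the gas phase, in electronic energy, above the separated molecules. The barriers end with an 8.9 kcal/mol barrier at PBE0-D3(BJ)/def2-SVP//B3LYP-D3(BJ)/def2-SVP in the gas phase, in electronic energy, above the separated molecules.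

Now the reaction energies, where the geometry's own level supplies a reaction energy of -13.3 kcal/mol at B3LYP-D3(BJ)/def2-SVP in the gas phase, in electronic energy, between the separate, relaxed molecules of the two sides. The single points, in the same order, start with a reaction energy of -3.7 kcal/mol at B3LYP/6-31G(d)//B3LYP-D3(BJ)/def2-SVP in the gas phase, in electronic energy, between the separate, relaxed molecules of the two sides. Then comes a reaction energy of -13.2 kcal/mol at B3LYP-D3(BJ)/def2-TZVP//B3LYP-D3(BJ)/def2-SVP in the gas phase, in electronic energy, between the separate, relaxed molecules of the two sides. Next stands a reaction energy of -17.7 kcal/mol at M06-2X/6-31G(d)//B3LYP-D3(BJ)/def2-SVP in the gas phase, in electronic energy, between the separate, relaxed molecules of the two sides. The calculation then has a reaction energy of -15.1 kcal/mol at M06-2X/6-311+G(d,p)//B3LYP-D3(BJ)/def2-SVP in the gas phase, in electronic energy, between the separate, relaxed molecules of the two sides. The list ends with a reaction energy of -20.1 kcal/mol at PBE0-D3(BJ)/def2-SVP//B3LYP-D3(BJ)/def2-SVP in the gas phase, in electronic energy, between the separate, relaxed molecules of the two sides.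

Now each level against the geometry's own barrier, in that same order. Starting again at the top, from B3LYP-D3(BJ)/def2-SVP to B3LYP/6-31G(d)//B3LYP-D3(BJ)/def2-SVP the barrier, counted from the separated molecules, rises by 10.9 kcal/mol; both barriers are in electronic energy in the gas phase. Next, from B3LYP-D3(BJ)/def2-SVP to B3LYP-D3(BJ)/def2-TZVP//B3LYP-D3(BJ)/def2-SVP the barrier, counted from the separated molecules, rises by 3.3 kcal/mol; both barriers are in electronic energy in the gas phase. For the following single point, from B3LYP-D3(BJ)/def2-SVP to M06-2X/6-31G(d)//B3LYP-D3(BJ)/def2-SVP the barrier, counted from the separated molecules, rises by 5.7 kcal/mol; both barriers are in electronic energy in the gas phase. With its partner, from B3LYP-D3(BJ)/def2-SVP to M06-2X/6-311+G(d,p)//B3LYP-D3(BJ)/def2-SVP the barrier, counted from the separated molecules, rises by 6.2 kcal/mol; both barriers are in electronic energy in the gas phase. Finally, from B3LYP-D3(BJ)/def2-SVP to PBE0-D3(BJ)/def2-SVP//B3LYP-D3(BJ)/def2-SVP the barrier, counted from the separated molecules, falls by 1.6 kcal/mol; both barriers are in electronic energy in the gas phase.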